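`CNC(=O)[C@@H:7]([CH2:3][CH:6]=[CH2:4])[CH:5]=[CH2:8]`

Look at C7 in this secondary amide: it carries the amide carbonyl carbon, one hydrogen, an allyl arm through C3 and a vinyl arm through C5. The step as drawn is `CNC(=O)[C@@H:7]([CH2:3][CH:6]=[CH2:4])[CH:5]=[CH2:8]>>CNC(=O)/[CH:7]=[CH:5]/[CH2:8][CH2:4][CH:6]=[CH2:3]`. As drawn, from left to right, this step is a Cope rearrangement.

Reading out from C7, the allyl arm runs to C3, then C6, then C4, with a double bond between C6 and C4. C3 is a methylene carbon, C6 bears one hydrogen, and C4 is a methylene end. The vinyl arm runs to C5, then C8, with a double bond between those two atoms. C5 bears one hydrogen, and C8 is a methylene end. The amide nitrogen carries a methyl group and a hydrogen, and it stands outside the bond changes. C7 has four different groups on it, which makes it a stereocentre as drawn.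

The two methylene ends are the atoms that join: the C4-C8 bond forms. The C3-C7 bond breaks. C6-C3 rises to a double bond, and so does C7-C5. C4-C6 drops to a single bond, and so does C5-C8. At the saddle point the reacting atoms form a ring of six atoms, a boat, with the amide carbonyl s-trans to the developing C7-C5 double bond.

The product is an open chain. Its new features are a link between two methylene carbons, C4 and C8, a methylene end at C3, and a double bond drawn trans that stands directly on the amide carbonyl. C7 is no longer a stereocentre.

The geometries come from B3LYP-D3(BJ)/def2-SVP; the barriers, electronic energies in the gas phase, count from the reactant at its lowest located minimum. This step's barrier is 39.2 kcal/mol at B3LYP-D3(BJ)/def2-SVP and 37.5 kcal/mol at B3LYP-D3(BJ)/def2-TZVP: it moves by -1.7 kcal/mol. Over 506 steps of the class, computed alike, that change has a median of -0.3 kcal/mol; its middle eight tenths run from -1.0 kcal/mol to +0.7 kcal/mol: this step lies under the lower end of that span. Between B3LYP-D3(BJ)/def2-SVP and B3LYP-D3(BJ)/def2-TZVP the class's median move is small, -0.3 kcal/mol: on a next step of this class computed alike it is the allowance that counts: 1.0 kcal/mol around the barrier at B3LYP-D3(BJ)/def2-SVP with the median added, as in eight of ten or more of these steps. This step's own sum, 38.9 kcal/mol, misses its barrier at B3LYP-D3(BJ)/def2-TZVP by 1.4 kcal/mol: more than the allowance. B3LYP-D3(BJ)/def2-TZVP puts this step's barrier too low: on the same geometries ωB97M-V/def2-TZVP gives 46.7 kcal/mol.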